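In `[H]/[N:8]=[CH:3]/[C:5](=C)[C:9](C)=O>>C=[C:5]=[CH:3][NH:8][C:9](C)=O`, N8-C9 has to form and C9-C5 has to break. Two further bonds change their order: C3-C5 rises to a double bond and N8-C3 drops to a single bond. Read from the drawn structures, the acetyl carbon C9 leaves C5 and ends up on N8, while N8 and C3 each keep their hydrogen and C5 keeps its methylene end, which gives C5 two double bonds in the product. At the saddle point the reacting atoms N8, C3, C5 and C9 form a ring of four atoms. That saddle point and the minima on both sides were optimised at B3LYP-D3(BJ)/def2-SVP; every other level below is a single point on those geometries.

Three questions are open. How high is the barrier of this acyl transfer? What reaction energy separates the two ends of the path? And how far do these numbers differ from one level to the next?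

Energies are given in electronic energy at B3LYP-D3(BJ)/def2-SVP in the gas phase, unless something else is named, and a barrier is counted from the minimum at the reactant end of the path. For the passage of C9 from C5 to N8, the calculation gives a 53.6 kcal/mol barrier in electronic energy above the minimum at the reactant end of the path at B3LYP-D3(BJ)/def2-SVP in the gas phase. The path as a whole carries a reaction energy in electronic energy between the minima at the two ends of the path at B3LYP-D3(BJ)/def2-SVP in the gas phase that comes to 4.2 kcal/mol.

The first single point keeps the basis set of the geometry's level and leaves out the dispersion term. Its result is a 53.1 kcal/mol barrier in electronic energy above the minimum at the reactant end of the path at B3LYP/def2-SVP//B3LYP-D3(BJ)/def2-SVP in the gas phase. For the two ends of the path it has a reaction energy in electronic energy between the minima at the two ends of the path at B3LYP/def2-SVP//B3LYP-D3(BJ)/def2-SVP in the gas phase that comes to 3.6 kcal/mol. At B3LYP-D3(BJ)/def2-SVP, in electronic energy, the D3(BJ) dispersion term moves the barrier, counted from the minimum at the reactant end of the path, by 0.5 kcal/mol, which counts as about the same.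

Two further levels differ from the geometry's level in functional and in basis set. The first of the two yields a 55.8 kcal/mol barrier in electronic energy above the minimum at the reactant end of the path at M06-2X/def2-TZVP//B3LYP-D3(BJ)/def2-SVP in the gas phase. Beside it stands a reaction energy in electronic energy between the minima at the two ends of the path at M06-2X/def2-TZVP//B3LYP-D3(BJ)/def2-SVP in the gas phase that comes to 4.0 kcal/mol. Going from B3LYP-D3(BJ)/def2-SVP to M06-2X/def2-TZVP//B3LYP-D3(BJ)/def2-SVP, in electronic energy in the gas phase, raises the barrier, counted from the minimum at the reactant end of the path, by 2.2 kcal/mol.

The second of the two yields a 55.7 kcal/mol barrier in electronic energy above the minimum at the reactant end of the path at ωB97M-V/def2-TZVP//B3LYP-D3(BJ)/def2-SVP in the gas phase. Beside that barrier stands a reaction energy in electronic energy between the minima at the two ends of the path at ωB97M-V/def2-TZVP//B3LYP-D3(BJ)/def2-SVP in the gas phase that comes to 6.1 kcal/mol. Going from B3LYP-D3(BJ)/def2-SVP to ωB97M-V/def2-TZVP//B3LYP-D3(BJ)/def2-SVP, in electronic energy in the gas phase, raises the barrier, counted from the minimum at the reactant end of the path, by 2.2 kcal/mol.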